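The bonds stay the same on both sides of this step, and every atom keeps its neighbours; only the shape differs. Here is the molecule: `O=C(O)CNC(=O)c1c[c:2]([NH:4][C:7](=[O:3])[c:5]2[nH]c3ccccc3[cH:6]2)c[nH]1` Everything you read below comes from one calculation. The source of coordinates and energies is OrbMol v2 (a neural network potential).

Look at the middle of the drawing. C7 carries O3 as its carbonyl oxygen, with N4 on one side and C5 on the other. C5 belongs to the five-membered ring of an indole, with C6 beside it and the indole nitrogen, holding its hydrogen, on the other flank. N4 carries H4 and, through C2, a pyrrole ring, whose far end holds another amide leading on to a carboxylic acid. What moves here? The motion is a rotation around the carbon-nitrogen bond of an N-aryl amide.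

The drawing leaves you with questions. Which group faces O3 at each end? How far does the turn run, and what does N4 do on the way? Does the rest of the molecule stay put? Take them in order. C2 and H4 trade places: C2 is on the side of O3 before the turn, H4 after the turn. The torsion angle O3-C7-N4-H4 is about 180° before the turn, 66° at the saddle point and about 0° after the turn. The torsion O3-C7-N4-C2 runs from about 0° through -57° at the saddle to about -170°. At the saddle point both groups on N4 lean toward O3, one on each face of the carbonyl plane.

And N4 itself? The angle sum at N4 moves from 360° through about 330° at the transition state to 358°. What about the axis? C7-N4 runs from 1.36 Å before the turn to 1.44 Å at the saddle and to 1.36 Å after the turn. And the carbonyl? C7-O3 moves from 1.22 Å through 1.21 Å in the transition structure to 1.22 Å. Now look at the ring systems on either side. The group joined through C2-N4 turns as well. Before the turn the tilt about C7-C5, counted from flat, is about 5°, at the saddle point about 0°, after the turn about 10°.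

You have the shapes, and now a word on the parentage of the calculation. OrbMol v2 imitates ωB97M-V with def2-TZVPD. Next come the energies. Barriers start from the starting minimum, as gas-phase electronic energy. The step holds a climb of 15.3 kcal/mol to the saddle point and a barrier of 13.5 kcal/mol for the way back. The barrier rests on a single starting conformer. The end lies 1.8 kcal/mol above the start. Only one of the two paths over the top was calculated.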